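`FC(F)(F)c1ccc([C:7]([CH:2]=[C:3]=[O:10])=[O:6])cc1.[CH2:9]=[O:4]`

Start with which groups stand where. C7 is a ketone carbon: it carries the aryl ring, with a trifluoromethyl group para to it on that ring, and it is double-bonded to O6. Its other neighbour is C2, a carbon with one hydrogen. C2 is double-bonded to C3, and C3 is double-bonded to O10, so C2, C3 and O10 make up a ketene end attached directly to the carbonyl. The partner is formaldehyde: C9 double-bonded to O4, two hydrogens on C9 and no other group. The reaction as drawn is `FC(F)(F)c1ccc([C:7]([CH:2]=[C:3]=[O:10])=[O:6])cc1.[CH2:9]=[O:4]>>FC(F)(F)c1ccc([C:7]2=[CH:2][C:3](=[O:10])[O:4][CH2:9][O:6]2)cc1`. No formal charges appear on either side as drawn.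

Now the bookkeeping. The chain O6, C7, C2, C3 gets a new partner at each end: O6 has to reach C9, and C3 has to reach O4. So O6-C9 forms and C3-O4 forms, two new bonds, and nothing is marked as breaking outright. The rest is a shift of bond order along the chain. C7-C2 rises to a double bond, O6-C7 drops to a single bond, C2-C3 drops to a single bond, and C9-O4 drops to a single bond.

The product `[O:10]=[C:3]1[CH:2]=[C:7](c2ccc(C(F)(F)F)cc2)[O:6][CH2:9][O:4]1` has a six-membered ring as drawn. Walking round it gives C7, C2, C3, O4, C9, O6 and then C7 again. The aryl ring and its trifluoromethyl group are drawn the same on both sides, attached to C7.

What is left to ask: how high is the barrier of this step?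

Energies are electronic, at B3LYP-D3(BJ)/def2-SVP; the barrier is counted from the complex of the two partners; each number in a solvent rests on single points at the gas-phase geometries and is set against the gas phase; 0.5 kcal/mol or less counts as about the same. For this step the calculation gives a barrier of 4.5 kcal/mol in the gas phase. C9 carries O4 and O6 in the product, and both of its hydrogens are drawn there. With the conductor-like model, acetonitrile raises the barrier by 1.1 kcal/mol; toluene raises it by 0.6 kcal/mol. O4 and O6 both start as carbonyl oxygens, and both are ring oxygens in the product. With SMD, acetonitrile raises the barrier by 0.7 kcal/mol; toluene raises it by 0.3 kcal/mol: the second counts as about the same as in the gas phase. C2 keeps its one hydrogen in the product. Which of the two continuum models is used, the conductor-like one or SMD, moves the barrier by no more than 0.5 kcal/mol for either solvent. O10 stands outside the ring in the product, on C3. By charge is meant the IAO charge. The labelled atoms are the carbons C2, C3, C7 and C9 and the oxygens O4, O6 and O10; at them O6-C9 and C3-O4 form, C7-C2 rises to a double bond, and O6-C7, C2-C3 and C9-O4 drop to single bonds. At the transition state the labelled atoms bear about as much charge, signs aside, as at the reactant end of the path. Take 100 steps computed alike whose labelled atoms bear about as much charge, signs aside, at the transition state: acetonitrile in the conductor-like model lowers the barrier in 47 of them, leaves it about the same in 35 and raises it in 18; this step is among the 18 with the higher barrier; in SMD acetonitrile raises this step's barrier.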